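`c1cc([C:1]#[N+:4][CH-:10][C:9]2=[C:2]([CH3:8])CCC2)co1`

Start with what hangs on the reacting atoms. C1, the carbon that takes the hydrogen, carries a furan ring and has a triple bond to N4, which bears the formal positive charge. N4 is joined to C10, a carbon with one hydrogen and the formal negative charge. C10 is joined to C9, a member of a five-membered carbon ring. C9 has a double bond to its ring neighbour C2, and C2 carries the methyl group C8, which holds H8. The reaction as drawn is `c1cc([C:1]#[N+:4][CH-:10][C:9]2=[C:2]([CH3:8])CCC2)co1>>c1cc(/[CH:1]=[N:4]/[CH:10]=[C:9]2/CCC[C:2]2=[CH2:8])co1`.

As drawn, from left to right, this step is a [1,6] shift of hydrogen from a methyl group, cis to the dipole on the far carbon of the vinyl group, to the nitrile carbon of a C-vinyl nitrile ylide, giving a 2-azatriene.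

Reading the two sides against each other, H8 leaves C8 and ends on C1: H8-C8 breaks and H8-C1 forms. C8-C2 rises to a double bond, which leaves a methylene end on the ring. C9-C10 rises to a double bond, C2-C9 drops to a single bond, and C1-N4 drops from a triple to a double bond. The furan ring is drawn alike on both sides. The drawing leaves three questions open. How high is the barrier to carrying H8 across? What does that barrier come to at other levels? What energy separates the two ends?

The saddle point and the minima on both sides were optimised at B3LYP-D3(BJ)/def2-SVP, and each other level here is a single point on those structures. Here the level is B3LYP-D3(BJ)/def2-SVP in the gas phase, energies are told in electronic energy and a barrier is measured from the reactant at its lowest located minimum, save where something else is named. For this hydrogen transfer, the calculation finds a 14.0 kcal/mol barrier above the reactant at its lowest located minimum, in electronic energy at B3LYP-D3(BJ)/def2-SVP in the gas phase.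

Now the single points. The first of them is a 15.9 kcal/mol barrier above the reactant at its lowest located minimum, in electronic energy at B3LYP/6-31G(d)//B3LYP-D3(BJ)/def2-SVP in the gas phase. Beside it stands a 16.0 kcal/mol barrier above the reactant at its lowest located minimum, in electronic energy at B3LYP/def2-SVP//B3LYP-D3(BJ)/def2-SVP in the gas phase. The third entry for this saddle point is a 15.2 kcal/mol barrier above the reactant at its lowest located minimum, in electronic energy at B3LYP-D3(BJ)/def2-TZVP//B3LYP-D3(BJ)/def2-SVP in the gas phase. Next comes a 16.4 kcal/mol barrier above the reactant at its lowest located minimum, in electronic energy at M06-2X/6-31G(d)//B3LYP-D3(BJ)/def2-SVP in the gas phase. The series closes with a 15.0 kcal/mol barrier above the reactant at its lowest located minimum, in electronic energy at ωB97X-D/def2-SVP//B3LYP-D3(BJ)/def2-SVP in the gas phase.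

Now the two ends of the path, the reactant with its furan ring and triple bond, and the product with its methylene end. The level of the optimisation gives a reaction energy of -22.4 kcal/mol between the reactant and the product, each at its lowest located minimum, in electronic energy at B3LYP-D3(BJ)/def2-SVP in the gas phase. The first two single points give a reaction energy of -23.1 kcal/mol between the reactant and the product, each at its lowest located minimum, in electronic energy at B3LYP/6-31G(d)//B3LYP-D3(BJ)/def2-SVP in the gas phase and a reaction energy of -21.8 kcal/mol between the reactant and the product, each at its lowest located minimum, in electronic energy at B3LYP/def2-SVP//B3LYP-D3(BJ)/def2-SVP in the gas phase. The remaining three give a reaction energy of -23.0 kcal/mol between the reactant and the product, each at its lowest located minimum, in electronic energy at B3LYP-D3(BJ)/def2-TZVP//B3LYP-D3(BJ)/def2-SVP in the gas phase, a reaction energy of -24.8 kcal/mol between the reactant and the product, each at its lowest located minimum, in electronic energy at M06-2X/6-31G(d)//B3LYP-D3(BJ)/def2-SVP in the gas phase and a reaction energy of -23.0 kcal/mol between the reactant and the product, each at its lowest located minimum, in electronic energy at ωB97X-D/def2-SVP//B3LYP-D3(BJ)/def2-SVP in the gas phase.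

Back to the barrier, level by level: how far does each entry stand from the barrier at the level of the optimisation? Set against B3LYP-D3(BJ)/def2-SVP, B3LYP/6-31G(d)//B3LYP-D3(BJ)/def2-SVP raises the barrier, counted from the reactant at its lowest located minimum, by 1.9 kcal/mol; both barriers are in electronic energy in the gas phase. For the next entry, set against B3LYP-D3(BJ)/def2-SVP, B3LYP/def2-SVP//B3LYP-D3(BJ)/def2-SVP raises the barrier, counted from the reactant at its lowest located minimum, by 2.0 kcal/mol; both barriers are in electronic energy in the gas phase. With the third, set against B3LYP-D3(BJ)/def2-SVP, B3LYP-D3(BJ)/def2-TZVP//B3LYP-D3(BJ)/def2-SVP raises the barrier, counted from the reactant at its lowest located minimum, by 1.2 kcal/mol; both barriers are in electronic energy in the gas phase. Finally, set against B3LYP-D3(BJ)/def2-SVP, M06-2X/6-31G(d)//B3LYP-D3(BJ)/def2-SVP raises the barrier, counted from the reactant at its lowest located minimum, by 2.4 kcal/mol; both barriers are in electronic energy in the gas phase.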